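`FC(F)(F)[C:4]#[N+:2][S-:9].CS[CH:6]=[CH2:8]>>CS[C@@H:6]1[C:4](C(F)(F)F)=[N:2][S:9][CH2:8]1`

`[CH:4]#[N+:2][S-:9].CS[CH:6]=[CH2:8]>>CS[C@H:6]1[CH:4]=[N:2][S:9][CH2:8]1`

The pair shown is made of two reactions of a single class: from left to right as drawn, a 1,3-dipolar cycloaddition of a nitrile sulfide to an alkene each time.

One change separates the two structures: the trifluoromethyl member has a trifluoromethyl group on C4, and the hydrogen member has a hydrogen atom there. Left-hand side of each reaction: two separate molecules. One is the nitrile sulfide, the chain C4, N2, S9, with C4 and N2 triply bonded, a formal positive charge on N2 and a formal negative charge on S9. The other is the alkene, identical in both members, with a double bond between C6 and C8, a methylthio group on C6, and C8 as a methylene end. Right-hand side: one molecule, a five-membered ring of C4, N2, S9, C8 and C6, with no formal charges. For both members, two bonds form: C4-C6 and S9-C8. No bond is drawn as breaking. What is gone is one bond each from two multiple bonds: C4-N2 is drawn double on the right-hand side, and C6-C8 is drawn single. The changed group sits directly on a reacting atom on both sides. On the left, C4 is the chain end bonded to N2. On the right, C4 is a ring atom and one end of the new C4-C6 bond.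

For both members the reaction energy is taken between the separate, relaxed molecules of the two sides, right-hand side less left-hand side; the same structures, those optimised at B3LYP-D3(BJ)/def2-SVP, are used at both levels; the reaction energies compared are electronic ones, for the gas phase; lower means more negative or less positive, and a lower member is named only where the two differ by more than 1.0 kcal/mol.

At B3LYP/def2-SVP, -44.2 kcal/mol is computed as the reaction energy of the trifluoromethyl member, -38.5 kcal/mol as that of the hydrogen member: the trifluoromethyl member is lower in reaction energy by 5.7 kcal/mol.

The reaction energies at B3LYP-D3(BJ)/def2-SVP are -53.0 kcal/mol (the trifluoromethyl member) and -46.0 kcal/mol (the hydrogen member); the trifluoromethyl member's reaction energy is the lower of the two, by 7.0 kcal/mol.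

The difference, the hydrogen member's reaction energy less the trifluoromethyl member's, is what a formal exchange would cost or give: the hydrogen member's reaction forwards together with the trifluoromethyl member's backwards.

Putting B3LYP-D3(BJ)/def2-SVP in place of B3LYP/def2-SVP shifts the trifluoromethyl member's reaction energy by -8.8 kcal/mol and the hydrogen member's by -7.5 kcal/mol; the difference between the two changes by 1.3 kcal/mol, from +5.7 kcal/mol to +7.0 kcal/mol.

In this class, where 1,131 pairs of 621 reactions are counted, a pair's difference changes by a median of 0.9 kcal/mol, against 10.1 kcal/mol for a reaction energy alone, both as sizes; in eight pairs out of ten the change is 1.9 kcal/mol or less; ranking is possible at B3LYP/def2-SVP for 879 pairs: at B3LYP-D3(BJ)/def2-SVP the ranking comes out the same in 792, opposite in 6, too close to call in 81; this pair is part of that count.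

For a pair of the class that was not counted, the difference at B3LYP/def2-SVP serves as the estimate at B3LYP-D3(BJ)/def2-SVP, to within 1.9 kcal/mol eight times out of ten; in 792 of the 879 ranked pairs the lower member stays the same; one reaction energy alone shifts by 10.1 kcal/mol in the median, at least double the 0.9 kcal/mol of a difference; the 1.9 kcal/mol reflects how the differences scatter, not how accurate either level is.

For this pair the rule is off by 1.3 kcal/mol, a miss within the 1.9 kcal/mol that covers eight pairs in ten; the ranking is the same both times: the trifluoromethyl member lies lower at B3LYP/def2-SVP and at B3LYP-D3(BJ)/def2-SVP.

How often such an estimate holds was counted on some computed cases of the class; for further cases it may hold less often.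

On the same geometries the more reliable ωB97M-V/def2-TZVP gives reaction energies of -60.9 kcal/mol for the trifluoromethyl member and -52.3 kcal/mol for the hydrogen member.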